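`C=[C:4]1[O:6][C:2](=O)[C@:8]1(C)CC#N`

On C8 of `C=[C:4]1[O:6][C:2](=O)[C@:8]1(C)CC#N` sit a methyl group and a cyanomethyl group; its ring neighbours are C2, which carries a carbonyl oxygen, and C4, which carries an exocyclic methylene group. The ring of this lactone has four members, three carbons and one oxygen. The step as drawn is `C=[C:4]1[O:6][C:2](=O)[C@:8]1(C)CC#N>>C=[C:4]=[O:6].C[C:8](CC#N)=[C:2]=O`. As drawn, from left to right, this step is a [2+2] cycloreversion of a 4-alkylidene beta-lactone to two ketenes.

C8 has four different partners in the reactant: C2, C4, the methyl carbon and the methylene carbon of the cyanomethyl group. It is the one stereocentre in the drawing. O6 links C2 and C4. Two ring bonds break, C8-C4 and C2-O6, and these two share no atom. C8-C2 rises to a double bond, and O6-C4 rises to a double bond. Both of these double bonds stand between atoms already joined in the ring, and no new pair of atoms is bonded. One product, `C=[C:4]=[O:6]`, is the parent ketene: C4 has a double bond to its methylene carbon and one to O6. The other product, `C[C:8](=[C:2]=O)CC#N`, is a ketene with two substituents: C8 has three partners and is no stereocentre, and C2 has one double bond to C8 and one to its oxygen.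

The two levels differ in how the energy is computed, not in the structures: the geometries are those of B3LYP-D3(BJ)/def2-SVP; all energies are electronic energies in the gas phase; by reaction energy is meant the difference between the separate, relaxed molecules of the two sides. This step's reaction energy is 29.3 kcal/mol at M06-2X/def2-TZVP and 31.3 kcal/mol at ωB97M-V/def2-TZVP; that is a shift of +2.0 kcal/mol. In this class, with 54 steps counted, the median shift is +1.3 kcal/mol and eight of ten fall between +0.9 kcal/mol and +2.4 kcal/mol; this step is among those counted and lies inside that span. For a further step of this class, the reaction energy at ωB97M-V/def2-TZVP is estimated as the one at M06-2X/def2-TZVP plus 1.3 kcal/mol, allowing 1.1 kcal/mol (how far that span reaches from its median); it is the shift's spread that the margin measures: how near either level comes to the true value is another matter. Applied to this step, the rule turns 29.3 kcal/mol into 30.6 kcal/mol (plus 1.3 kcal/mol); the calculation at ωB97M-V/def2-TZVP has 31.3 kcal/mol, 0.7 kcal/mol away, inside the margin.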